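Start with the ring of six atoms that the reacting atoms form at the saddle point, a chair, and read its members off the drawing: `CC(C)C[N+:8]([B-:7](Cl)(Cl)[CH2:5][CH:1]=[CH2:4])=[CH2:9]>>CC(C)C[N:8]([B:7](Cl)Cl)[CH2:9][CH2:4][CH:1]=[CH2:5]`. As drawn, from left to right, this step is a transfer of the allyl group from boron to the imine carbon within the adduct of an allylborane with an imine, over a ring of six, giving an aminoborane. Which atoms make up that ring? Take them in the order C9, N8, B7, C5, C1, C4, with C4 and C9 unbonded in the reactant. What does the reactant look like? You have one molecule, with boron and nitrogen joined by B7-N8. B7 bears two chlorines and the allyl group, and it carries the formal negative charge. C5 is the methylene end of that group on boron, C1 is its middle carbon, and C4 is the terminal methylene, double-bonded to C1. N8 carries the formal positive charge, an isobutyl group and a double bond to the methylene carbon C9. Which bonds change? C4-C9 forms and C5-B7 breaks. C1-C5 rises to a double bond, C4-C1 drops to a single bond, and N8-C9 drops to a single bond. In the product the formal charges are gone, B7 bears N8 and the two chlorines, and N8 bears a chain running C9, C4, C1, C5 that ends in the new terminal methylene. One level throughout, B3LYP-D3(BJ)/def2-SVP, geometries and harmonic frequencies included; 298.15 K, an ideal gas at 1 atm; in this class one molecule passes through the saddle point; each barrier is taken from the reactant at its lowest located minimum. To the electronic barrier are added the changes in zero-point energy and thermal enthalpy and the entropy term, which is minus the temperature times the change in entropy. This step's barrier goes from 6.0 kcal/mol in electronic energy to 7.4 kcal/mol in free energy: by +1.4 kcal/mol. By itself the entropy term is +1.9 kcal/mol: on one molecule's way to the saddle point, translation and nearly all rotation stay as they were. The corrections of 192 counted steps of the class have a median of +1.6 kcal/mol; four fifths lie from +1.0 kcal/mol to +2.4 kcal/mol; the step told here lies inside that range. The electronic barrier of a further step, raised by 1.6 kcal/mol, estimates the barrier in free energy; the margin, 0.8 kcal/mol, was enough for at least four in five counted steps. Applied here the rule yields 7.6 kcal/mol, the calculation 7.4 kcal/mol; that leaves 0.2 kcal/mol, which is inside the margin.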